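`CCOC(=O)C[C:2](CC(=O)OCC)=[O+:3][O-:6]`

The bonds to make and change here are C2-O6 and C2-O3, and the drawing carries both: `CCOC(=O)C[C:2](CC(=O)OCC)=[O+:3][O-:6]>>CCOC(=O)C[C:2]1(CC(=O)OCC)[O:3][O:6]1`. As drawn, from left to right, this step is a closure of a carbonyl oxide to a dioxirane. The reactant is one neutral molecule with a charge-separated chain of three atoms: C2, O3 and O6. C2 is doubly bonded to O3. O3 carries a formal positive charge and a single bond to O6, the end atom of the chain, which carries a formal negative charge. Besides O3, C2 bears two carbon arms, and the two are drawn alike: each is a methylene group joined to the carbonyl carbon of an ethyl ester. That carbonyl carbon stands two bonds away from C2 on either side. C2 carries no hydrogen. O6 is bonded to O3 alone, and its partner in the new bond is C2, at the other end of the chain. The equation has one molecule on each side, with no second reactant. C2-O6 forms between the two ends of the chain. C2-O3 drops to a single bond. The product holds a new three-membered ring of one carbon and two oxygens. C2 now bears four single bonds, two to oxygen and two to the methylene groups, and O3 and O6 are neutral. One level throughout, B3LYP-D3(BJ)/def2-SVP, gas phase, geometries and harmonic frequencies included; in this class one molecule passes through the saddle point; each barrier is taken from the reactant at its lowest located minimum. The zero-point energy is the vibrational energy left at absolute zero; the saddle point's share less the starting point's is added to the electronic barrier. In electronic energy the barrier is 23.7 kcal/mol, with zero-point energy 22.2 kcal/mol: this step's correction comes to -1.5 kcal/mol. The median of the corrections over 32 counted steps of this class is -0.9 kcal/mol; between -1.4 kcal/mol and -0.7 kcal/mol lie four of five; the step told here lies under that range. With 0.9 kcal/mol taken off, the electronic barrier met the barrier with zero-point energy within 0.5 kcal/mol in at least four of five counted steps; the same serves for a further step of the class. Applied here the rule yields 22.8 kcal/mol, the calculation 22.2 kcal/mol; that leaves 0.6 kcal/mol, which is outside the margin.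

How often such an estimate holds was counted on some computed cases of the class; for further cases it may hold less often.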